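The forecaster thought first of which ends of the two molecules would meet. The step as drawn is `CC(=O)/[CH:3]=[N+:7](\C)[CH2-:5].C/[CH:4]=[CH:9]/C(F)(F)F>>CC(=O)[C@@H:3]1[N:7](C)[CH2:5][C@@H:9](C(F)(F)F)[C@@H:4]1C`. As drawn, from left to right, this step is a 1,3-dipolar cycloaddition of an azomethine ylide to an alkene. Partner A is `[CH2-:5]/[N+:7](C)=[CH:3]/C(C)=O`, which bears C3, C5 and N7, and partner B is `C/[CH:4]=[CH:9]/C(F)(F)F`, which bears C4 and C9. On partner A, C3 carries the acetyl group, C5 is an unsubstituted methylene end, and N7 stands between them with its methyl group. On partner B, C4 bears a methyl group and C9 bears the trifluoromethyl group. Two bonds form, C3-C4 and C5-C9. The product is a five-membered ring with one nitrogen in it.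

The forecaster reasoned that C5 carried most of the negative charge and was the more nucleophilic end, which is probably mistaken, as both descriptions better fit the enolate-like end, C3 with its acetyl group. In keeping with its premise, it reasoned that the acetyl group damped C3. The forecaster thought that the trifluoromethyl group made C4 the more electrophilic alkene carbon and that C9 would be harder to reach. The forecaster pictured the supposedly stronger end C5 meeting the harder-to-reach C9 and the supposedly weaker end C3 meeting C4. These effects should pull against each other, so the forecaster expected two bonds of fairly even progress, with C5-C9 somewhat shorter than C3-C4. The forecaster expected a low barrier because it judged the dipole very reactive and the alkene a reasonably good acceptor. The forecaster reasoned that forming two strong carbon-carbon bonds would push the transition state toward the reactants. It concluded that both forming bonds would still be long and that the transition state would be early.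

Now the calculation. Before any energy, a note on how to read them: unless the sentence names something else, read every energy as enthalpy at ωB97M-V/def2-TZVP on geometries from B3LYP-D3(BJ)/def2-SVP in the gas phase and every barrier as measured from the complex of the two partners. This path runs through the endo transition state, with the acetyl carbonyl group s-cis to the reacting C3-N7 double bond. Endo and exo go by the alkene's methyl group here, and not by its trifluoromethyl group. The saddle point is a true one, with a single imaginary frequency of 325i cm-1. How high is the climb? The calculation gives a 7.8 kcal/mol barrier at ωB97M-V/def2-TZVP//B3LYP-D3(BJ)/def2-SVP in the gas phase, in enthalpy, above the complex of the two partners. The blind forecast of 8.0 kcal/mol for the barrier in enthalpy above the complex of the two partners at ωB97M-V/def2-TZVP//B3LYP-D3(BJ)/def2-SVP in the gas phase was 0.2 kcal/mol too high, which counts as a hit. Closing the ring comes with a reaction energy of -45.4 kcal/mol at ωB97M-V/def2-TZVP//B3LYP-D3(BJ)/def2-SVP in the gas phase, in enthalpy, between the minima at the two ends of the path.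

Now the ring bonds themselves, taking C3-C4, the bond from the acetyl-bearing carbon, as the opening case. The product has C3-C4 measuring 1.58 Å at the product end of the path, and the optimised saddle point has C3-C4 measuring 2.39 Å at the transition state. The forecast of 2.35 Å for C3-C4 was 0.04 Å too short, which counts as a hit. The methylene end goes to C9 in the product, and here the two figures are C5-C9 measuring 1.56 Å at the product end of the path and C5-C9 measuring 2.33 Å at the transition state. The forecast of 2.22 Å for C5-C9 was 0.11 Å too short, which counts as a hit. Setting the two bonds side by side, C3-C4 at the transition state, 2.39 Å, is longer than C5-C9, 2.33 Å.

What of the orbitals of the separate partners? Looking across the pair, the gap from the HOMO of partner A to the LUMO of partner B at B3LYP-D3(BJ)/def2-SVP, 4.7 eV, is smaller than the gap from the HOMO of partner B to the LUMO of partner A at B3LYP-D3(BJ)/def2-SVP, 6.4 eV. A word on the yardstick for charges and bonds: by bond order is meant the Wiberg bond order in the IAO basis, by charge the IAO charge, at B3LYP-D3(BJ)/def2-SVP. Charge passes between the molecules on the way up: partner A has given up 0.14 e of charge at the transition state, and partner B has taken up 0.14 e of charge at the transition state.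

Each partner has to change shape to reach the saddle point. For the dipole side the bill is 9.7 kcal/mol of electronic energy to distort partner A into its transition-state shape at B3LYP-D3(BJ)/def2-SVP in the gas phase. The alkene side asks 9.4 kcal/mol of electronic energy to distort partner B into its transition-state shape at B3LYP-D3(BJ)/def2-SVP in the gas phase. Against these costs stands an electronic interaction energy of -21.8 kcal/mol between the two distorted partners at the transition state at B3LYP-D3(BJ)/def2-SVP in the gas phase.

The two forming bonds show a C3-C4 bond order of 0.29 at the transition state and a C5-C9 bond order of 0.31. Inside the partners, the optimised structure has a C4-C9 bond order of 1.52 and a C5-N7 bond order of 1.38. Counted as progress, C3-C4 has made 29% of its change in bond order, and C5-C9 has made 31% of its change in bond order. On average the two forming bonds stand at 30% of their change in bond order. C5-C9 and C3-C4 are about equally far along at the transition state. Along the path the bonds change in one stage. On the look of the transition state, the blind forecast that the transition state would be early holds: this is an early transition state.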